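`CC[C:7](=[O:5])/[CH:8]=[CH:6]\[O:2][C:9](C)=O`

An ethyl group sits on the ketone carbon C7 and an acetyl group on the oxygen O2 in `CC[C:7](=[O:5])/[CH:8]=[CH:6]\[O:2][C:9](C)=O>>CC/[C:7]([O:5][C:9](C)=O)=[CH:8]/[CH:6]=[O:2]`. As drawn, from left to right, this step is a 1,5-shift of an acyl group between the two oxygens of an enol ester of a 1,3-dicarbonyl compound.

What does the reactant hold between these two groups? In `CC[C:7](=[O:5])/[CH:8]=[CH:6]\[O:2][C:9](C)=O`, C7 carries the doubly bonded oxygen O5, the ethyl group and the carbon C8. C8 bears one hydrogen and stands in a double bond to C6. C6 bears one hydrogen and the oxygen O2, and O2 has a single bond to the acetyl carbon C9. Beyond O2, C9 carries a methyl group and an unlabelled carbonyl oxygen, and both stay on C9 from left to right.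

Which bonds at C9 change? O5-C9 forms and O2-C9 breaks. These two are the bonds that appear and vanish as drawn, and C9 stays a carbonyl carbon on both sides of the arrow.

What becomes of the chain that links the two oxygens? It runs O5, C7, C8, C6, O2, and its bonds alternate as drawn. O5-C7 drops to a single bond. C7-C8 rises to a double bond. C8-C6 drops to a single bond. C6-O2 rises to a double bond.

What is new in the product? The product `CC/[C:7](=[CH:8]/[CH:6]=[O:2])[O:5][C:9](C)=O` is an aldehyde: C6 keeps its hydrogen and holds O2 as its carbonyl oxygen. C7 now bears the ethyl group, the acylated oxygen O5 and a double bond to C8, which keeps its hydrogen.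

Counted from the reactant at its lowest located minimum; in this class one molecule passes through the saddle point; all at B3LYP-D3(BJ)/def2-SVP in the gas phase, the geometries and harmonic frequencies too. Vibrations keep half a quantum each even at absolute zero: the zero-point energy; its change on the way to the saddle point goes into the barrier. 15.5 kcal/mol in electronic energy, 15.1 kcal/mol with zero-point energy: a correction of -0.4 kcal/mol. Four in five of 213 counted reactions of the class show a correction from -0.9 kcal/mol to -0.3 kcal/mol, median -0.5 kcal/mol. A margin of 0.4 kcal/mol around the electronic barrier less 0.5 kcal/mol took in at least four in five of these reactions: keep it for a further reaction. For this reaction the median correction gives 15.0 kcal/mol, the computed barrier 15.1 kcal/mol: a gap of 0.1 kcal/mol, inside the margin.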